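`C[N:6]([C:4](C(F)(F)F)=[O:7])[Si:5](C)(C)C>>C/[N:6]=[C:4](\C(F)(F)F)[O:7][Si:5](C)(C)C`

`COC[C:4](=[O:7])[N:6](C)[Si:5](C)(C)C>>COC/[C:4]([O:7][Si:5](C)(C)C)=[N:6]\C`

As drawn, from left to right, either reaction is a 1,3-shift of a silyl group from nitrogen to oxygen.

A single group separates the two structures: C4 bears a trifluoromethyl group in the trifluoromethyl member and a methoxymethyl group in the methoxymethyl member. Everything else in the two reactants is identical. Each reactant is an amide in which C4 is the carbonyl carbon, double-bonded to O7 and single-bonded to N6, and N6 carries a methyl group and the trimethylsilyl group built on Si5. The trifluoromethyl group joins C4 through a carbon bearing three fluorine atoms; the methoxymethyl group joins it through a methylene carbon, which carries the ether oxygen. In both reactions Si5-O7 forms and Si5-N6 breaks, while N6-C4 rises to a double bond and C4-O7 drops to a single bond. The varied group sits directly on C4, the atom whose bonds to N6 and O7 change in this way, and its own bond to C4 is drawn single on both sides. Each product is a silyl imidate: O7 carries the trimethylsilyl group, N6 keeps its methyl group and is double-bonded to C4, and C4 still bears the group that names the member.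

Both kinds of energy are asked on one set of geometries, optimised at B3LYP-D3(BJ)/def2-SVP, with the harmonic frequencies from there; the numbers compared are barriers at B3LYP-D3(BJ)/def2-SVP in the gas phase; either member's barrier starts from the reactant at its lowest located minimum; a gap is called only where it is larger than 1.0 kcal/mol; a zero-point-corrected energy holds the electronic energy and the zero-point energy of the harmonic vibrations.

The trifluoromethyl member comes to a barrier of 20.8 kcal/mol in electronic energy, the methoxymethyl member to one of 17.9 kcal/mol: the methoxymethyl member has the lower one, by 2.9 kcal/mol.

For the trifluoromethyl member the barrier in the zero-point-corrected energy is 19.9 kcal/mol, for the methoxymethyl member it is 17.2 kcal/mol; the methoxymethyl member's is the lower by 2.7 kcal/mol.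

With the change of the kind of energy the trifluoromethyl member's barrier moves by -0.9 kcal/mol and the methoxymethyl member's by -0.7 kcal/mol; the gap, the methoxymethyl member's barrier less the trifluoromethyl member's, goes from -2.9 kcal/mol to -2.7 kcal/mol: a move of 0.2 kcal/mol.

Among 244 counted pairs that 171 reactions of the class form, by size, the median move is 0.5 kcal/mol for a barrier and 0.2 kcal/mol for a gap, and eight gaps of ten move by 0.3 kcal/mol or less; the order that is called in electronic energy, in 162 pairs, stands in the zero-point-corrected energy in 151, is turned round in none and is too close to call in 11; this pair is one of those counted.

With a further pair of the class in view, take the gap in electronic energy as the estimate of the gap in the zero-point-corrected energy, usually to within 0.3 kcal/mol; a single barrier is another matter: its median move, 0.5 kcal/mol, is at least twice the gap's, 0.2 kcal/mol; how true the harmonic treatment is lies outside these numbers.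

With 0.2 kcal/mol, the move of this pair's gap lies within the 0.3 kcal/mol that eight of ten keep; the methoxymethyl member has the lower barrier in electronic energy and in the zero-point-corrected energy alike: the order holds.

How often such an estimate holds was counted on some computed cases of the class; for further cases it may hold less often.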